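Question: Follow the step `C[BH-:3](C)[O+:5]=[C:8](C)C1CCC1>>C[B:3](C)[O:5][C@@H:8](C)C1CCC1` along its path from the reactant end to the product end, and locate its transition state.

Answer: The bond H3-C8 has to form and the bond B3-H3 has to break. In the same step C8-O5 drops to a single bond. The step drawn here, read from left to right, is a hydride shift from boron to carbon in the Lewis adduct of a borane and a carbonyl compound.

Reading the reactant `C[BH-:3](C)[O+:5]=[C:8](C)C1CCC1` atom by atom, B3 carries two methyl groups and H3, and it is also bonded to O5. B3 bears the formal negative charge and O5 the formal positive charge. O5 is joined to C8 by a double bond. C8 carries a methyl group and a cyclobutyl ring. The cyclobutyl ring counts four carbon atoms.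

The product `C[B:3](C)[O:5][C@@H:8](C)C1CCC1` has no formal charges. B3 carries the two methyl groups and O5, and H3 is gone from it. C8 carries the former H3, O5, the methyl group and the ring, so it is a stereocentre, and the drawing gives it one configuration. O5 is joined to both B3 and C8 by single bonds.

Counting neighbours, B3 is bonded to four atoms in the reactant and to three in the product. C8 is bonded to three atoms in the reactant and to four in the product. B3 and C8 are both bonded to O5 at each end of the step. The methyl groups and the ring keep their connections throughout, which leaves H3 as the atom to watch.

The drawings leave the energies and the distances open, and the calculation has to supply them. Energies are given in electronic energy at B3LYP-D3(BJ)/def2-SVP in the gas phase, unless something else is named, and a barrier is counted from the minimum at the reactant end of the path. By bond order is meant the Wiberg bond order in the IAO basis. The path runs in one stage.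

Start with H3, B3 and C8: at 1% of the stretch of the path in which the bonds change the electronic energy at B3LYP-D3(BJ)/def2-SVP in the gas phase is 11.3 kcal/mol above the minimum at the reactant end of the path, with H3-C8 at 2.11 Å (bond order 0.04), B3-H3 at 1.24 Å (0.88).

Where does the transition state lie? The transition state comes at 17% of the stretch of the path in which the bonds change.

How far have H3-C8 and B3-H3 changed in bond order at that point? The two forming and breaking bonds have made 13% of their change in bond order at the transition state, on average: by that measure (under 40% early, over 60% late) it is early; where it lies on the way, in per cent of the stretch, is another measure.

How high does the transition state stand? The calculation gives a barrier of 12.1 kcal/mol in electronic energy above the minimum at the reactant end of the path at B3LYP-D3(BJ)/def2-SVP in the gas phase. Beside it stands a barrier of 11.0 kcal/mol in electronic energy above the minimum at the reactant end of the path at ωB97M-V/def2-TZVP//B3LYP-D3(BJ)/def2-SVP in the gas phase.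

Now look again at H3-C8 and B3-H3: at 49% of the stretch of the path in which the bonds change the electronic energy at B3LYP-D3(BJ)/def2-SVP in the gas phase is 1.8 kcal/mol above the minimum at the reactant end of the path, with H3-C8 at 1.33 Å (bond order 0.53), B3-H3 at 1.44 Å (0.35).

The point at 49% of that stretch is not the path's end: its energy stands 42.7 kcal/mol above the minimum at the product end of the path. The step as a whole carries a -40.9 kcal/mol reaction energy in electronic energy between the minima at the two ends of the path at B3LYP-D3(BJ)/def2-SVP in the gas phase.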